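`CCC(=O)c1ccc(-[n:6]2[n:9][n:3][c:8](C)[n:7]2)cc1`

A para-substituted phenyl ring sits on N6 and a methyl group on C8 in the reaction `CCC(=O)c1ccc(-[n:6]2[n:9][n:3][c:8](C)[n:7]2)cc1>>CCC(=O)c1ccc([N-:6][N+:7]#[C:8]C)cc1.[N:9]#[N:3]`. As drawn, from left to right, this step is a loss of dinitrogen from a 2,5-disubstituted tetrazole to a nitrile imine. The reactant, `CCC(=O)c1ccc(-[n:6]2[n:9][n:3][c:8](C)[n:7]2)cc1`, is built around a five-membered ring of four nitrogen atoms and one carbon atom, drawn with no formal charge. Going round the ring, N6 is bonded to N9, N9 to N3, N3 to C8, C8 to N7 and N7 back to N6. C8 and N6, the two substituted ring atoms, are both bonded to N7, whereas N9 and N3 are the adjacent pair that carry no substituent. The phenyl ring on N6 bears, at the para position, a propanoyl group: a ketone carbonyl carrying an ethyl chain. C8 bears nothing beyond the methyl group and its two ring neighbours. No bond of the propanoyl group, the phenyl ring or the methyl group changes between the two sides as drawn. Two bonds break, C8-N3 and N6-N9. Those are the two links that tie the N9 and N3 pair to the rest of the ring, and with them gone that pair departs as dinitrogen, `[N:9]#[N:3]`, drawn with a triple bond between N9 and N3. The other product, `C[C:8]#[N+:7][N-:6]c1ccc(C(=O)CC)cc1`, is an open chain in which C8 bears the methyl group and a triple bond to N7, N7 carries a formal positive charge, and N6, still bonded to N7 and to the phenyl ring, carries a formal negative charge. Counted from the minimum at the reactant end of the path: electronic energies, gas phase, geometries from B3LYP-D3(BJ)/def2-SVP throughout. From M06-2X/def2-TZVP to ωB97M-V/def2-TZVP this step's barrier goes from 44.1 kcal/mol to 45.5 kcal/mol: by +1.4 kcal/mol. That move has a median of +1.3 kcal/mol in its class (55 steps computed alike) and runs from +1.0 kcal/mol to +1.5 kcal/mol in eight of ten: this step lies inside that span. What to allow for on a next step of this class computed alike: 0.3 kcal/mol around the barrier at M06-2X/def2-TZVP with the class's median added, as in eight of ten or more of these steps. This step's own sum, 45.4 kcal/mol, misses its barrier at ωB97M-V/def2-TZVP by 0.1 kcal/mol: within the allowance; taken as it is, the barrier at M06-2X/def2-TZVP misses that at ωB97M-V/def2-TZVP by 1.4 kcal/mol; this step is itself among the 55 steps counted.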